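Of the two new carbon-carbon bonds in this step, which one gets going first? We put the reaction on the board: `Br[c:4]1o[cH:5][cH:8][cH:7]1.C[C:3](C(=O)C(F)(F)F)=[CH2:9]>>C[C@@:3]1(C(=O)C(F)(F)F)[C@@H:5]2O[C@@:4](Br)([CH:7]=[CH:8]2)[CH2:9]1`. As drawn, from left to right, this step is a Diels-Alder reaction. Partner A is `Br[c:4]1[cH:7][cH:8][cH:5]o1`, which bears C4, C5, C7 and C8, and partner B is `[CH2:9]=[C:3](C)C(=O)C(F)(F)F`, which bears C3 and C9.

Let us read the drawing slowly. Partner A is a ring of five atoms, one of them oxygen, and C4 and C5 are the two ring carbons bonded to that oxygen. C4 carries the bromine and C5 carries a hydrogen. In partner B, C9 is the methylene end of the double bond, and C3 at the other end carries a methyl group and the trifluoroacetyl group. Two bonds form: C4-C9 and C5-C3. C9-C3 drops to a single bond, C4-C7 and C8-C5 drop to single bonds, and C7-C8 rises to a double bond. The oxygen ends up as a bridge between C4 and C5 across a new six-membered carbon ring.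

So the two ends of each partner are different. Does that difference show up in the two forming bonds? How long are they at the transition state, and how far has each come?

The calculated transition state is exo, and the reacting atoms form a ring of six atoms. The optimised structure has lengths of 1.92 Å for C4-C9 and 2.53 Å for C5-C3 at the transition state. The charges are IAO charges and the bond orders are of Wiberg's kind, in the IAO basis, at B3LYP-D3(BJ)/def2-SVP. In those terms we find C4-C9 with a bond order of 0.55 at the transition state and C5-C3 with a bond order of 0.22. C4-C9 has made 57% of its change in bond order, and C5-C3 has made 25% of its change in bond order. On average the two forming bonds stand at 41% of their change in bond order, and this is a central transition state. Now our opening question: the path runs in one stage, and along the path C4-C9 changes before C5-C3.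

Which partner gives electrons to the other? We compare the two frontier pairings: the gap from the HOMO of partner A to the LUMO of partner B at B3LYP-D3(BJ)/def2-SVP, 3.8 eV, is smaller than the gap from the HOMO of partner B to the LUMO of partner A at B3LYP-D3(BJ)/def2-SVP, 7.7 eV.

How high is the climb? The level is ωB97M-V/def2-TZVP//B3LYP-D3(BJ)/def2-SVP in the gas phase, the energies are given in enthalpy and a barrier is counted from the separated molecules, unless something else is named. The calculation finds a barrier that comes to 18.6 kcal/mol above the separated molecules, in enthalpy at ωB97M-V/def2-TZVP//B3LYP-D3(BJ)/def2-SVP in the gas phase. What does it cost to bend each partner into shape, and what comes back from their contact? Here the 19.0 kcal/mol of electronic energy to distort partner A, the 13.7 kcal/mol of electronic energy to distort partner B and the electronic interaction energy of -20.1 kcal/mol between them add up to the barrier of 12.6 kcal/mol in electronic energy above the separated molecules at B3LYP-D3(BJ)/def2-SVP in the gas phase.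

And where does the step end? In the calculation, it ends with a reaction energy of -11.2 kcal/mol between the separate, relaxed molecules of the two sides, in enthalpy at ωB97M-V/def2-TZVP//B3LYP-D3(BJ)/def2-SVP in the gas phase.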